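What happens to the bonds of this four-membered ring when it opens, and how far does its barrier move between two kinds of calculation?

Let us begin with the groups on and next to the reacting atoms, in the reaction as drawn: `CO[C:5]1=[N:1][C@@H:8](C)[CH2:6]1>>CO[C:5](/[N:1]=[CH:8]/C)=[CH2:6]`. As drawn, from left to right, this step is a four-electron ring opening of a 1-azetine.

The reactant, `CO[C:5]1=[N:1][C@@H:8](C)[CH2:6]1`, has a four-membered ring made of C5, N1, C8 and C6, and every atom of that ring takes part. Go round it slowly, one atom at a time. C5 carries a methoxy group through oxygen, has no hydrogen, and is joined to N1 by the one double bond of the ring. N1 carries no group at all; its two neighbours are C5 and C8. C8 carries a methyl group and a hydrogen, and it is the one stereocentre of the molecule. C6 is a methylene group with two hydrogens, and it links C8 back to C5. Nothing outside the ring is touched: the methoxy group stays on C5, the methyl group stays on C8, and each hydrogen stays on its carbon.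

Now take the changes in the ring. C6-C8 breaks, and this is the one bond that is lost; no new bond between separate atoms forms, and the ring is opened by that cut. C5-N1 drops to a single bond. C6-C5 rises to a double bond, and N1-C8 rises to a double bond. That leaves the product, `[CH2:6]=[C:5](/[N:1]=[CH:8]/C)OC`, an open chain of C6, C5, N1 and C8 with two double bonds, one at each end of the chain: C6 is now a terminal methylene carbon, C8 is a doubly bonded carbon with its methyl group and hydrogen, and C5 bears the methoxy group.

Barriers from the reactant at its lowest located minimum, in electronic energy, in the gas phase, on geometries optimised at B3LYP-D3(BJ)/def2-SVP.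

-1.4 kcal/mol: by so much this step's barrier moves from B3LYP-D3(BJ)/def2-SVP, 34.2 kcal/mol, to B3LYP-D3(BJ)/def2-TZVP, 32.8 kcal/mol.

The 328 steps of its class computed alike show -1.3 kcal/mol in the median for that change, eight of ten between -1.7 kcal/mol and -0.7 kcal/mol: this step lies inside that span.

In eight of ten or more of these steps the class's median, added to the barrier at B3LYP-D3(BJ)/def2-SVP, gave the barrier at B3LYP-D3(BJ)/def2-TZVP to within 0.6 kcal/mol: on a next step of the class computed alike allow for that much.

For this step too the sum came within the allowance: 32.9 kcal/mol, 0.1 kcal/mol from its barrier at B3LYP-D3(BJ)/def2-TZVP.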